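The first partner, `COC(=O)[C:2]#[N+:7][N-:4]C`, is a chain of three reacting atoms. C2 is joined to N7, and N7 to N4. C2 carries a methyl ester group, N4 carries a methyl group and the formal negative charge, and the formal positive charge sits on N7. The second partner, `N#C[C:9]#[CH:6]`, is an alkyne. Its carbon C9 bears a cyano group, and its other carbon, C6, bears only a hydrogen.

The product is `COC(=O)[c:2]1[n:7][n:4](C)[c:9](C#N)[cH:6]1`, a ring of five atoms as drawn. To close it, two bonds form: C2-C6 forms between the ester-bearing carbon and the unsubstituted alkyne carbon, and N4-C9 forms between the methylated nitrogen and the cyano-bearing carbon. In this way the ester group and the cyano group end up on ring carbons that both adjoin C6.

Several things are open. How high is the barrier? Where on the path does the saddle point lie? Do the two new bonds close in one go, or does one of them trail the other? What do the distances look like at the middle and at the end of the path?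

Some conventions are needed to start with. For the energies, what follows is electronic energy at B3LYP-D3(BJ)/def2-SVP in the gas phase wherever nothing else is named, with each barrier counted from the complex of the two partners. For the bonds, bond orders are Wiberg bond orders in the IAO basis.

How high is the climb? The saddle point, in which the reacting atoms form a ring of five atoms, comes with a 5.1 kcal/mol barrier in electronic energy above the complex of the two partners at B3LYP-D3(BJ)/def2-SVP in the gas phase. A second energy on the same geometry yields a 7.9 kcal/mol barrier in electronic energy above the complex of the two partners at ωB97M-V/def2-TZVP//B3LYP-D3(BJ)/def2-SVP in the gas phase.

Where does this saddle point stand? According to the calculation, the transition state lies at 17% of the stretch of the path in which the bonds change. By its verdict, judged by how far the bond changes have come, the transition state is early.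

Does the path have an intermediate halt? In the computed profile, the path has a single stage.

Now the middle of the path, where the thing to look at is the pair of new contacts, one at the carbon end and one at the nitrogen end of the three-atom chain. There, 50% into the stretch of the path in which the bonds change, the electronic energy at B3LYP-D3(BJ)/def2-SVP in the gas phase stands at 14.8 kcal/mol below the complex of the two partners; C2-C6 is 1.73 Å long (bond order 0.85), N4-C9 is 2.29 Å long (0.43).

What is the sequence of the two closures? On this, along the path N4-C9 lags behind C2-C6. The halfway marks locate each of them: C2-C6 is half changed at 41% of the stretch of the path in which the bonds change, and N4-C9 is half changed at 64% of that stretch.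

What remains is the product end of the path. The quantities to read there are again the two distances, their bond orders, and the energy of the closed ring relative to the complex. In the computed path, 99% into the stretch of the path in which the bonds change, the electronic energy at B3LYP-D3(BJ)/def2-SVP in the gas phase stands at 90.5 kcal/mol below the complex of the two partners; C2-C6 is 1.44 Å long (bond order 1.28), N4-C9 is 1.49 Å long (1.11).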